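What has to change between `C[C:8](=[O:10])[N:9](C)[CH:2](N)[OH:5]` and `C[CH:8]([OH:10])[N:9](C)[C:2](N)=[O:5]`? Reading the labels, two bonds form, C8-H2 and O10-H5, and two bonds break, C2-H2 and O5-H5. C2-O5 rises to a double bond, and C8-O10 drops to a single bond. H2 leaves one carbon for the other while H5 passes from one oxygen to the other, and N9 links the two carbons throughout. At the saddle point, six of the seven named atoms form a ring.

A sceptic stops here and asks what a barrier for such a double transfer is worth without its bookkeeping. Which level supplied the geometries? From which minimum is the climb counted? The saddle point and the minima on both sides of it were optimised at B3LYP-D3(BJ)/def2-SVP, and every other level is a single point on those structures. As for the convention, energies are given in electronic energy at B3LYP-D3(BJ)/def2-SVP in the gas phase, unless something else is named, and a barrier is counted from the minimum at the reactant end of the path.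

How high is the climb, then, and what does each level make of it? For the three levels in turn, the barrier in electronic energy above the minimum at the reactant end of the path in the gas phase, always with the saddle point and the minima on both sides as optimised at B3LYP-D3(BJ)/def2-SVP, comes to 58.0 kcal/mol at B3LYP-D3(BJ)/def2-SVP, 57.9 kcal/mol at B3LYP/def2-SVP and 60.9 kcal/mol at M06-2X/def2-TZVP.

What about the energy between the two ends of the path? The geometry's own level yields a -7.8 kcal/mol reaction energy in electronic energy between the minima at the two ends of the path at B3LYP-D3(BJ)/def2-SVP in the gas phase. With the D3(BJ) term left out of the name, the result is a -7.7 kcal/mol reaction energy in electronic energy between the minima at the two ends of the path at B3LYP/def2-SVP//B3LYP-D3(BJ)/def2-SVP in the gas phase. The third level returns a -9.5 kcal/mol reaction energy in electronic energy between the minima at the two ends of the path at M06-2X/def2-TZVP//B3LYP-D3(BJ)/def2-SVP in the gas phase.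

What remains to be known is the size of each shift of the barrier against the geometry's own level. For the second level, in electronic energy in the gas phase, the change from B3LYP-D3(BJ)/def2-SVP to B3LYP/def2-SVP//B3LYP-D3(BJ)/def2-SVP moves the barrier, counted from the minimum at the reactant end of the path, by 0.1 kcal/mol, which counts as about the same. For the third, in electronic energy in the gas phase, the change from B3LYP-D3(BJ)/def2-SVP to M06-2X/def2-TZVP//B3LYP-D3(BJ)/def2-SVP raises the barrier, counted from the minimum at the reactant end of the path, by 2.9 kcal/mol.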